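`C[S:5][O:2][C@H:4](c1c(F)c(F)c(F)c(F)c1F)[C:1]#[CH:3]`

On the left, C4 carries four different things: a hydrogen, a pentafluorophenyl ring, the oxygen O2 and the alkyne carbon C1. The aryl ring has six carbons, and five of them bear a fluorine; the sixth is the one joined to C4. O2 leads on to the sulfur S5, and S5 bears a methyl group. C1 is triple-bonded to C3, the end of the alkyne, and C3 holds one hydrogen. The whole reactant is `[CH:3]#[C:1][C@H:4]([O:2][S:5]C)c1c(F)c(F)c(F)c(F)c1F`.

On the right, S5 carries the methyl group, a double bond to O2 and a bond to C3. The atoms C3, C1 and C4 now make up a chain of two cumulated double bonds, and the pentafluorophenyl ring stays on C4. That product is `C[S@](=O)C=C=Cc1c(F)c(F)c(F)c(F)c1F`.

As drawn, from left to right, this step is a [2,3]-sigmatropic rearrangement of a propargylic sulfenate to an allenyl sulfoxide.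

Which bonds must change? One bond forms, C3-S5, and one bond breaks, C4-O2. C1-C4 rises to a double bond, O2-S5 gains double-bond character, and C3-C1 goes from a triple to a double bond as drawn. The methyl group stays on S5 and the hydrogens stay on C3 and C4. At the transition state the five reacting atoms C1, C3, S5, O2 and C4 form a ring. Throughout, by bond order is meant the Wiberg bond order in the IAO basis.

What should happen, judged from the structures alone? The forecaster reasoned that the sulfur lone pair would add to C3 as C4-O2 let go. The forecaster pictured all of this running through the one ring of five atoms. A path with no intermediate and a single stage would result.

How high should the climb be? The forecaster thought that a weak sulfur-oxygen bond should help. The forecaster argued that the alkyne should be a good acceptor for the soft sulfur lone pair. The pull toward a more stable product and the cyclic flow of electrons should also keep the barrier from being high.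

And the two bonds that really come and go? The forecaster argued that the pentafluorophenyl group should disfavour positive charge at C4. C3-S5 would then change before C4-O2. The transition state should be central, roughly midway between the two ends.

Where do the atoms stand at the head of the stretch in which the bonds change? Energies are given in electronic energy at B3LYP-D3(BJ)/def2-SVP in the gas phase, unless something else is named, and a barrier is counted from the minimum at the reactant end of the path. C3 and S5 are the pair to look at there, with C4 and O2 beside them. 1% into the stretch of the path in which the bonds change, the electronic energy at B3LYP-D3(BJ)/def2-SVP in the gas phase stands at 7.7 kcal/mol above the minimum at the reactant end of the path; C3-S5 is 3.01 Å long (bond order 0.02), C4-O2 is 1.48 Å long (0.86).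

Where on the path does the energy peak, and how high is that peak? The transition state lies at 33% of the stretch of the path in which the bonds change. The climb to that saddle point comes out as a barrier of 15.7 kcal/mol in electronic energy above the minimum at the reactant end of the path at B3LYP-D3(BJ)/def2-SVP in the gas phase. Beside it stands a barrier of 21.3 kcal/mol in electronic energy above the minimum at the reactant end of the path at ωB97M-V/def2-TZVP//B3LYP-D3(BJ)/def2-SVP in the gas phase. On the height of the climb, the blind forecast of 19.0 kcal/mol for the barrier in electronic energy above the minimum at the reactant end of the path at B3LYP-D3(BJ)/def2-SVP in the gas phase lies 3.3 kcal/mol over the calculated value.

How far have the bond changes come at that saddle point? The blind forecast that the transition state would be central holds: judged by how far the bond changes have come, the transition state is central. Which of the two bonds has moved on further there? At the transition state, C3-S5 is less advanced than C4-O2.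

Do the two bonds change together or one after the other? C4-O2 reaches half of its change at 32% of the stretch of the path in which the bonds change, and C3-S5 reaches half of its change at 49% of that stretch. Concerning the sequence, the blind forecast that C3-S5 would change before C4-O2 along the path has the numbers leaning against it: they put C4-O2 ahead, though not by enough on every measure for a firm call.

How many stages does the path have between its two ends? The forecast that the path would run in one stage holds: the path has a single stage.

What does the molecule look like on the far side of the saddle point? The contact between carbon and sulfur and the contact between carbon and oxygen are again the things to look at. 74% into the stretch of the path in which the bonds change, the electronic energy at B3LYP-D3(BJ)/def2-SVP in the gas phase stands at 6.5 kcal/mol above the minimum at the reactant end of the path; C3-S5 is 1.98 Å long (bond order 0.68), C4-O2 is 2.42 Å long (0.10). At 74% of that stretch the path is not yet at its end: the energy there lies 7.3 kcal/mol above the minimum at the product end of the path. The calculation gives a reaction energy in electronic energy between the minima at the two ends of the path at B3LYP-D3(BJ)/def2-SVP in the gas phase that comes to -0.8 kcal/mol.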